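I start with the ring of five atoms in which the bonds change, and I draw it for the oxazol-2-yl member: `C=C/[CH:1]=[N+:7](\C)[CH2-:6].c1coc(C[C:3]#[CH:8])n1>>C=C[C@H:1]1[N:7](C)[CH2:6][C:3](Cc2ncco2)=[CH:8]1`. Reading round the ring, I get C1, N7, C6, C3, C8. Two bonds form: C1-C8 and C6-C3. C1-N7 drops to a single bond. C8-C3 goes from triple to double as drawn. The ring stays in the product, `C=C[C@@H:1]1[CH:8]=[C:3](Cc2ncco2)[CH2:6][N:7]1C`, with its double bond between C3 and C8.

One reactant is the same in all four members: `C=C/[CH:1]=[N+:7](/[CH2-:6])C`. C1 carries the vinyl group there, and N7 carries a methyl group. The other reactant changes. I write out the remaining three: the ethoxy member has `[CH:8]#[C:3]COCC`, the 3-furyl member has `[CH:8]#[C:3]Cc1ccoc1`, and the methoxycarbonyloxy member has `[CH:8]#[C:3]COC(=O)OC`. In each, C8 carries a hydrogen. C3 carries a methylene group, and that methylene carries the group that varies. So the change sits one carbon outside the ring of reacting atoms, on the C3 side.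

I sort the members by the atom bound to that methylene. In the ethoxy and methoxycarbonyloxy members it is an oxygen. In the oxazol-2-yl and 3-furyl members it is a ring carbon. The oxazol-2-yl ring holds a nitrogen and an oxygen, and the 3-furyl ring holds one oxygen.

Two questions are open. How high is the barrier in each member? What else changes from member to member along with it?

Here the level is ωB97M-V/def2-TZVP//B3LYP-D3(BJ)/def2-SVP in the gas phase, energies are told in electronic energy and a barrier is measured from the separated molecules, save where something else is named.

I take the members in pairs, one of each kind. For the first pair, the barrier in electronic energy above the separated molecules at ωB97M-V/def2-TZVP//B3LYP-D3(BJ)/def2-SVP in the gas phase for the oxazol-2-yl member, -2.0 kcal/mol, and that for the ethoxy member, -1.5 kcal/mol, are about the same. For the second pair, the barrier in electronic energy above the separated molecules at ωB97M-V/def2-TZVP//B3LYP-D3(BJ)/def2-SVP in the gas phase for the methoxycarbonyloxy member, -3.0 kcal/mol, is lower than that for the 3-furyl member, -0.9 kcal/mol. Over all four, the calculation finds a range of 2.1 kcal/mol between the lowest and the highest value of the barrier in electronic energy above the separated molecules at ωB97M-V/def2-TZVP//B3LYP-D3(BJ)/def2-SVP in the gas phase in the series.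

Does the reaction energy change along with the barrier? In rising order of the reaction energy in electronic energy between the separate, relaxed molecules of the two sides at ωB97M-V/def2-TZVP//B3LYP-D3(BJ)/def2-SVP in the gas phase: the methoxycarbonyloxy member, -86.1 kcal/mol; the 3-furyl member, -84.6 kcal/mol, and the oxazol-2-yl member, -84.6 kcal/mol, and the ethoxy member, -84.1 kcal/mol, about the same.

Now I turn to the new bonds. By bond order is meant the Wiberg bond order in the IAO basis, at B3LYP-D3(BJ)/def2-SVP. How far have they come at the transition state? The transition state is early in all four members. I keep my pairs. In the first, the two forming bonds have made 21% of their change in bond order on average at the transition state of the oxazol-2-yl member, and the two forming bonds have made 20% of their change in bond order on average at the transition state of the ethoxy member. In the second, the two forming bonds have made 21% of their change in bond order on average at the transition state of the 3-furyl member, and the two forming bonds have made 20% of their change in bond order on average at the transition state of the methoxycarbonyloxy member.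

I split one member by bond. C1-C8 stands at 20% of its change in bond order at the transition state of the 3-furyl member, and C6-C3 stands at 23% of its change in bond order. At the transition state of the 3-furyl member, C6-C3 and C1-C8 are about equally far along.

How evenly do the two bonds change in each member? The first pair carries a synchronicity of 0.94 at the transition state of the oxazol-2-yl member and a synchronicity of 0.96 at the transition state of the ethoxy member. The second pair carries a synchronicity of 0.92 at the transition state of the 3-furyl member and a synchronicity of 0.99 at the transition state of the methoxycarbonyloxy member.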